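In the reaction as drawn, `O=c1o[cH:2][cH:9][cH:4][cH:3]1.COC[C:1](C(=O)OC)=[CH2:5]>>COC[C@:1]1(C(=O)OC)[C@@H:3]2C(=O)O[C@@H:2]([CH:9]=[CH:4]2)[CH2:5]1`, a ring oxygen and a ring carbonyl carbon stand next to the reacting carbons of one molecule, and a methoxymethyl group and a methyl ester group sit on one alkene carbon of the other. As drawn, from left to right, this step is a Diels-Alder reaction of a 2-pyrone with an alkene.

The six-membered ring of the pyrone holds one oxygen, one carbonyl carbon with its exocyclic oxygen, and four carbons that each bear one hydrogen, in the sequence C2, C9, C4, C3. C2 is bonded to the ring oxygen, and C3 is bonded to the carbonyl carbon. C9 and C4 are the inner carbons of this chain and carry hydrogen alone. Written with localised bonds, the ring has double bonds at C9-C2 and C3-C4, with the single bond C4-C9 between them.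

The alkene has two unlike ends. C5 is a methylene end with two hydrogens. C1 bears no hydrogen: it carries the methoxymethyl group and the methyl ester group, the ester attached through its carbonyl carbon.

Two bonds form between the molecules: C3-C1 joins the carbonyl side of the pyrone chain to the substituted alkene carbon, and C2-C5 joins the oxygen side to the methylene end. C1-C5 drops to a single bond, as do C3-C4 and C9-C2, and C4-C9 rises to a double bond.

The product holds a new six-membered carbocycle of C1, C3, C4, C9, C2 and C5, spanned between C3 and C2 by the carbonyl carbon and the oxygen of the former pyrone. C1, C2 and C3 are stereocentres as drawn, and C1 keeps both of its groups.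

Geometries from B3LYP-D3(BJ)/def2-SVP; on them electronic energies in the gas phase, barriers from the separated molecules. +5.9 kcal/mol: by so much this step's barrier moves from B3LYP-D3(BJ)/def2-SVP, 10.6 kcal/mol, to ωB97M-V/def2-TZVP, 16.5 kcal/mol. Eight of ten of the 36 steps of its class computed alike show a move between +3.9 kcal/mol and +6.6 kcal/mol, with a median of +4.8 kcal/mol: this step lies inside that span. A next step of this class computed alike: its barrier at B3LYP-D3(BJ)/def2-SVP plus the class's median, give or take 1.8 kcal/mol, is what to expect at ωB97M-V/def2-TZVP: it held in eight of ten or more of these steps. This step's own sum, 15.4 kcal/mol, misses its barrier at ωB97M-V/def2-TZVP by 1.1 kcal/mol: within the allowance; with nothing added the two barriers lie 5.9 kcal/mol apart; this step is itself among the 36 steps counted.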